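`Fc1ccc([NH2+:3][BH3-:6])cc1.C[N:7]=[CH2:5]`

Notes to self on this step, straight from the drawing. N3 carries a phenyl ring with fluorine para to it, plus H3 and one further hydrogen, and it is bonded to B6. B6 holds H6 and two further hydrogens. The formal charges in this molecule are plus on N3 and minus on B6. In the partner, which has no formal charge, N7 bears a methyl group and is doubly bonded to C5, a methylene end. The whole step as drawn: `Fc1ccc([NH2+:3][BH3-:6])cc1.C[N:7]=[CH2:5]>>Fc1ccc([NH:3][BH2:6])cc1.C[NH:7][CH3:5]`. The step drawn here, read from left to right, is a transfer of two hydrogens from an amine borane to an imine.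

On the right stand two neutral molecules. One is `[BH2:6][NH:3]c1ccc(F)cc1`: N3 has the aryl ring, one hydrogen and B6, B6 has two hydrogens, and neither atom has a formal charge. The other is dimethylamine, `C[NH:7][CH3:5]`, with the former H3 on N7 and the former H6 on C5, which is now a methyl group. New on the product side are H3-N7 and H6-C5. Gone are H3-N3 and B6-H6. C5-N7 drops to a single bond. The two transferred hydrogens start on adjacent atoms, N3 and B6, and end on adjacent atoms, N7 and C5.

Each reaction energy is taken between the separate, relaxed molecules of the two sides; both levels are run on one set of geometries, from B3LYP-D3(BJ)/def2-SVP; the comparison is of electronic energies in the gas phase. At B3LYP-D3(BJ)/def2-SVP this step's reaction energy is -35.1 kcal/mol; at B3LYP-D3(BJ)/def2-TZVP it is -33.1 kcal/mol, a shift of +2.0 kcal/mol. Within the class, over 127 counted steps, shifts run from +0.5 kcal/mol to +1.8 kcal/mol in eight cases of ten, with a median of +1.1 kcal/mol; this step, one of those counted, lies over that span. For a further step in this class, the estimate of the reaction energy at B3LYP-D3(BJ)/def2-TZVP is the value at B3LYP-D3(BJ)/def2-SVP plus 1.1 kcal/mol; 0.7 kcal/mol is the margin, that span's farthest reach from its median; the margin is on the shift between the two levels alone, not on how accurate either level is. On this step: -35.1 kcal/mol plus 1.1 kcal/mol gives -34.0 kcal/mol, where B3LYP-D3(BJ)/def2-TZVP gives -33.1 kcal/mol; the two values lie 0.9 kcal/mol apart, outside the margin.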